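Bonds to make and break, reading `[CH:5]#[N+:9][CH2-:4].CC(=O)OC[C:8]#[C:6]C>>CC(=O)OC[C:8]1=[C:6](C)[CH:5]=[N:9][CH2:4]1`: C5-C6 and C4-C8 form, and every link drawn on the left stays on the right. The step drawn here, read from left to right, is a 1,3-dipolar cycloaddition of a nitrile ylide to an alkyne.

The three-atom partner is `[CH:5]#[N+:9][CH2-:4]`, a chain of C5, N9 and C4. C5 is the end that carries one hydrogen, and it is joined to N9 by a triple bond as drawn. N9, in the middle, bears the formal positive charge and has no hydrogen. C4 is the methylene end, with two hydrogens and the formal negative charge.

The other molecule is `CC(=O)OC[C:8]#[C:6]C`, an acetate ester with a carbon-carbon triple bond between C6 and C8. Neither of these two carbons bears a hydrogen. C6 carries a methyl group. C8 carries a methylene group bonded to the ester oxygen, and the acetyl group is on that oxygen.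

Note the pairing as drawn: C5, the end with the hydrogen, bonds to C6, the carbon with the methyl group. C4, the methylene end, bonds to C8, the carbon with the ester arm.

The product is `CC(=O)OC[C:8]1=[C:6](C)[CH:5]=[N:9][CH2:4]1`, with a new five-membered ring of C4, C8, C6, C5 and N9. C6-C8 is drawn double in it, and a carbon-nitrogen double bond now joins C5 and N9, with C5 still bearing its hydrogen. C4 is a ring methylene, and the formal charges on N9 and C4 are gone.

Gas phase, electronic energies, barriers from the separated molecules; the geometries come from B3LYP-D3(BJ)/def2-SVP. At M06-2X/def2-TZVP this step's barrier is 10.1 kcal/mol, at ωB97M-V/def2-TZVP 9.4 kcal/mol: a move by -0.7 kcal/mol. Its class, 50 steps computed alike, has a median of -0.3 kcal/mol for that change, with eight of ten from -0.8 kcal/mol to +0.2 kcal/mol: this step lies inside that span. Between M06-2X/def2-TZVP and ωB97M-V/def2-TZVP the class's median move is small, -0.3 kcal/mol: on a next step of this class computed alike it is the allowance that counts: 0.5 kcal/mol around the barrier at M06-2X/def2-TZVP with the median added, as in eight of ten or more of these steps. For this step the sum is 9.8 kcal/mol and the barrier at ωB97M-V/def2-TZVP 9.4 kcal/mol: 0.4 kcal/mol apart, within the allowance; taken as it is, the barrier at M06-2X/def2-TZVP misses that at ωB97M-V/def2-TZVP by 0.7 kcal/mol; this step is one of the 50 steps counted.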